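`FC(F)(F)[C:6]([CH:3]=[CH2:7])=[CH2:1].C[C:5]([N+](=O)[O-])=[CH2:8]`

Six carbon atoms, C1, C6, C3, C7, C8 and C5, make up the ring of reacting atoms at the saddle point, and every bond that changes lies within it. Four of these atoms come from the diene `C=CC(=C)C(F)(F)F`, written with labels as `FC(F)(F)[C:6]([CH:3]=[CH2:7])=[CH2:1]`. In it C6 carries the trifluoromethyl group and is joined to the methylene end C1 by a double bond, while C3 is joined to the other methylene end, C7, by a second double bond. The remaining two atoms come from the alkene `C=C(C)[N+](=O)[O-]`, with labels `C[C:5]([N+](=O)[O-])=[CH2:8]`, in which C5 bears both a methyl group and the nitro group and C8 is a methylene end.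

The product `C[C@:5]1([N+](=O)[O-])[CH2:1][C:6](C(F)(F)F)=[CH:3][CH2:7][CH2:8]1` tells which contacts are made. C7-C8 forms and C1-C5 forms, so a cyclohexene closes. C7-C3 drops to a single bond, C6-C1 drops to a single bond and C8-C5 drops to a single bond. C3-C6 rises to a double bond, which leaves the trifluoromethyl group on the ring's one remaining alkene carbon pair. C5 becomes a quaternary stereocentre next to C1. The saddle point that was located has the endo shape.

How high does this saddle point lie above the two molecules, and how does that number depend on the level named with it? A convention is needed at this point: unless something else is named, an energy here is an electronic energy at B3LYP-D3(BJ)/def2-SVP in the gas phase, and a barrier is counted from the separated molecules. The saddle point and the minima on both sides were optimised at that level; every other level enters as a single point on those structures.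

For the geometry's own level the calculation finds a 9.5 kcal/mol barrier in electronic energy above the separated molecules at B3LYP-D3(BJ)/def2-SVP in the gas phase. The ring closure comes with a reaction energy in electronic energy between the separate, relaxed molecules of the two sides at B3LYP-D3(BJ)/def2-SVP in the gas phase that comes to -52.1 kcal/mol.

The next level keeps the basis set and leaves out the dispersion term. The result is a 20.1 kcal/mol barrier in electronic energy above the separated molecules at B3LYP/def2-SVP//B3LYP-D3(BJ)/def2-SVP in the gas phase. Stated as a contribution, at B3LYP-D3(BJ)/def2-SVP, in electronic energy, the D3(BJ) dispersion term lowers the barrier, counted from the separated molecules, by 10.6 kcal/mol. The accompanying quantity for the whole step is a reaction energy in electronic energy between the separate, relaxed molecules of the two sides at B3LYP/def2-SVP//B3LYP-D3(BJ)/def2-SVP in the gas phase that comes to -43.5 kcal/mol.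

What does an exchange of the basis set alone do? The single points yield a 9.3 kcal/mol barrier in electronic energy above the separated molecules at B3LYP-D3(BJ)/6-31G(d)//B3LYP-D3(BJ)/def2-SVP in the gas phase. Here, in electronic energy in the gas phase, the change from B3LYP-D3(BJ)/def2-SVP to B3LYP-D3(BJ)/6-31G(d)//B3LYP-D3(BJ)/def2-SVP moves the barrier, counted from the separated molecules, by 0.2 kcal/mol, which counts as about the same. The step itself has a reaction energy in electronic energy between the separate, relaxed molecules of the two sides at B3LYP-D3(BJ)/6-31G(d)//B3LYP-D3(BJ)/def2-SVP in the gas phase that comes to -51.1 kcal/mol.

The last level to consider gives an 11.8 kcal/mol barrier in electronic energy above the separated molecules at M06-2X/6-31G(d)//B3LYP-D3(BJ)/def2-SVP in the gas phase. For the step as a whole it gives a reaction energy in electronic energy between the separate, relaxed molecules of the two sides at M06-2X/6-31G(d)//B3LYP-D3(BJ)/def2-SVP in the gas phase that comes to -56.7 kcal/mol. Against the geometry's own level, in electronic energy in the gas phase, the change from B3LYP-D3(BJ)/def2-SVP to M06-2X/6-31G(d)//B3LYP-D3(BJ)/def2-SVP raises the barrier, counted from the separated molecules, by 2.3 kcal/mol.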